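Student: In `C[C:7](N)=[C:6](C)C.C[C:9](=O)[NH2:2]>>C[C:9](=O)[C:6](C)(C)[C:7](C)(N)[NH2:2]`, what happens between the two molecules, and how far does the barrier of such a step depend on the kind of calculation behind it?

Tutor: C9-C6 and N2-C7 have to be made, and C9-N2 has to be broken. A class here gathers steps in which the same bonds change; in this step a carbon-carbon bond forms, a carbon-nitrogen bond forms, a carbon-nitrogen bond breaks and a carbon-carbon double bond becomes a single bond; its fellow members are steps that start from two molecules, from a public data set, recomputed here. Membership goes by the changing bonds and by which of them share an atom, not by what else the molecules bear; the largest member has 10 non-hydrogen atoms.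

Take the two molecules in turn. One, `C[C:6](C)=[C:7](C)N`, is an enamine, with its carbon-carbon double bond between C7 and C6. C7 carries a methyl group and an amino group, and C6 carries two methyl groups. The other, `C[C:9]([NH2:2])=O`, is acetamide. Its carbonyl carbon C9 carries a methyl group, the carbonyl oxygen and the nitrogen N2, and N2 carries two hydrogens.

C9-N2 is the amide bond, and cutting it parts the two atoms that the enamine takes up: C9 bonds to C6 and N2 bonds to C7. Both new bonds end on the atoms of the double bond, and C7-C6 drops to a single bond. At the saddle point the reacting atoms form a ring of four atoms: C9, C6, C7 and N2.

The product, `C[C:9](=O)[C:6](C)(C)[C:7](C)(N)[NH2:2]`, has C9-C6 and N2-C7 as its new bonds. C6 now bears two methyl groups, the acetyl group and C7, and no hydrogen. C7 bears a methyl group, C6 and two amino groups. C9 is now a ketone carbon.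

The geometries come from B3LYP-D3(BJ)/def2-SVP; the barriers, electronic energies in the gas phase, count from the separated molecules. From B3LYP-D3(BJ)/def2-SVP to ωB97M-V/def2-TZVP this step's barrier goes from 41.0 kcal/mol to 43.1 kcal/mol: by +2.1 kcal/mol. Eight of ten of the 217 steps of its class computed alike show a move between +2.1 kcal/mol and +5.5 kcal/mol, with a median of +3.7 kcal/mol: this step lies at the lower edge of that span. The barrier at ωB97M-V/def2-TZVP of a next step computed alike is estimated by its barrier at B3LYP-D3(BJ)/def2-SVP with the class's median added, give or take 1.8 kcal/mol: eight of ten or more of the counted steps lay inside. 2.1 kcal/mol is this step's miss with nothing added, 1.6 kcal/mol its miss with the median added (41.0 kcal/mol gives 44.7 kcal/mol, against 43.1 kcal/mol at ωB97M-V/def2-TZVP); the second is within the allowance. This step belongs to the 217 steps counted.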